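Student: In this rearrangement the methyl group ends up on another nitrogen; how do I follow it from one place to the other?

Let us begin with what the drawing shows. The reactant is `[H]/N=[N+:7](/[C:8]([NH-:3])=[CH2:4])[CH3:9]`. N7 carries a formal positive charge and has three neighbours: the methyl carbon C9, the carbon C8, and a doubly bonded nitrogen that bears a hydrogen. C8 in turn holds the terminal methylene C4 through a double bond and the nitrogen N3, which bears one hydrogen and a formal negative charge. The two charged nitrogens therefore both sit on C8, with the methyl group on the positive one. The product is `[H]/N=[N:7]/[C:8]([NH:3][CH3:9])=[CH2:4]`. Here the formal charges are gone, N7 has two neighbours, and C9 is attached to N3.

Comparing the two drawings, C9-N7 breaks and C9-N3 forms. The methyl carbon moves between two atoms that share the neighbour C8.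

Three questions are open. Where do the atoms stand, and what is the energy, near each end of the stretch in which the bonds change? Where on that stretch does the transition state lie, and how high is it? Which of the two changing bonds has come further at that point?

Two conventions are needed for the answers. For the bonding, charges are IAO charges and bond orders are Wiberg bond orders in the IAO basis. For the energies, the level is B3LYP-D3(BJ)/def2-SVP in the gas phase and the energies are given in electronic energy, unless something else is named; a barrier is counted from the minimum at the reactant end of the path.

Start near the reactant end and look at the two distances from C9 to the nitrogens. In the calculation, at 4% of the stretch of the path in which the bonds change the electronic energy at B3LYP-D3(BJ)/def2-SVP in the gas phase is 14.5 kcal/mol above the minimum at the reactant end of the path, with C9-N3 at 2.44 Å (bond order 0.04), C9-N7 at 1.63 Å (0.88).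

Now to the top of the path. As for its location, the transition state lies at 46% of the stretch of the path in which the bonds change. Judged by how far the bond changes have come, the transition state is central. The computed climb amounts to a barrier in electronic energy above the minimum at the reactant end of the path at B3LYP-D3(BJ)/def2-SVP in the gas phase that comes to 40.9 kcal/mol. A second energy evaluation on the same geometry yields a barrier in electronic energy above the minimum at the reactant end of the path at ωB97M-V/def2-TZVP//B3LYP-D3(BJ)/def2-SVP in the gas phase that comes to 42.6 kcal/mol.

How do the two bonds at C9 compare at the saddle point? C9-N7 is further along than C9-N3 at the transition state. The midpoints of the two changes can also be located: C9-N7 reaches half of its change at 41% of the stretch of the path in which the bonds change, and C9-N3 reaches half of its change at 53% of that stretch. On the overall course, along the path the bonds change in one stage.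

What remains is the product end. Look once again at the same two distances from C9, and at the energy relative to the starting minimum. There, at 97% of the stretch of the path in which the bonds change the electronic energy at B3LYP-D3(BJ)/def2-SVP in the gas phase is 3.7 kcal/mol below the minimum at the reactant end of the path, with C9-N3 at 1.73 Å (bond order 0.93), C9-N7 at 2.35 Å (0.04).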